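How far along its path does the saddle point of the step `c1ccc([CH:9]=[N+:1]=[N-:3])cc1.C[C:6]#[C:7]C(F)F>>C[C:6]1=[C:7](C(F)F)[C@H:9](c2ccccc2)[N:1]=[N:3]1` lie, how does that go with the reaction energy, and does this step go with its class?

The ring of atoms in which the bonds change runs C9, N1, N3, C6, C7 and back to C9: at the saddle point these reacting atoms form a ring of five. Three of them come from `c1ccc([CH:9]=[N+:1]=[N-:3])cc1`, phenyldiazomethane, and two come from the alkyne `C[C:6]#[C:7]C(F)F`; the product is `C[C:6]1=[C:7](C(F)F)[C@H:9](c2ccccc2)[N:1]=[N:3]1`. The step drawn here, read from left to right, is a 1,3-dipolar cycloaddition of a diazo compound to an alkyne.

In the diazo compound the chain C9, N1, N3 is drawn with a double bond from C9 to N1 and a double bond from N1 to N3, with a formal positive charge on N1 and a formal negative charge on N3. C9 is the carbon end of that chain, and it carries a phenyl group and one hydrogen. N3 is the open nitrogen end and carries nothing further. In the alkyne, C6 and C7 are joined by the triple bond. C6 carries a methyl group, and C7 carries a difluoromethyl group, whose carbon holds both fluorine atoms and one hydrogen.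

Two bonds form in this step: C9-C7 joins the carbon end of the diazo compound to the alkyne carbon with the difluoromethyl group, and N3-C6 joins the nitrogen end to the alkyne carbon with the methyl group. No drawn bond breaks outright. C9-N1 drops to a single bond, and C7-C6 goes from the triple bond of the alkyne to the double bond of the product. N3-N1 is drawn double on both sides of the arrow.

In the product the atoms are linked C6 to C7, C7 to C9, C9 to N1, N1 to N3 and N3 to C6, and the formal charges are gone. C9 now holds four single bonds: to C7, to N1, to the phenyl group and to its hydrogen. The phenyl group and the difluoromethyl group therefore stand on neighbouring ring carbons, and the methyl group stands on the ring carbon bonded to N3.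

At B3LYP-D3(BJ)/def2-SVP in the gas phase: electronic energies, counted from the complex of the two partners; a bond's progress is the share made of its change in Wiberg bond order between the path's two ends. 17.5 kcal/mol up to the saddle point, -43.4 kcal/mol from end to end of the path. The saddle point has C9-C7 at 2.25 Å (bond order 0.28) and N3-C6 at 2.29 Å (bond order 0.26). At the saddle point the two forming bonds have come 26% of their way on the mean; its class, 277 steps computed alike, has a median of 26%, with eight of ten from 23% to 29%: this step lies inside that span. Up to a reaction energy of -44.4 kcal/mol, their median, these steps make up the more downhill half, with saddle points at a median of 25%; the other half at 28%: in this class the bonds have come less far at the saddle points of the more downhill steps; this step is of the less downhill half. Over 167 classes computed alike the classes' saddle points lie at a median of 26% in the most downhill third of the classes, by their median reaction energies (-107.9 kcal/mol to -35.0 kcal/mol), of 39% in the middle third and of 51% in the third at the uphill end (-7.8 kcal/mol to +38.4 kcal/mol); this step's class, at -44.4 kcal/mol, stands in the first third; for related steps textbooks know this direction, the more downhill the earlier the saddle point, as the Hammond postulate. In this step's class the bonds have come within 3 points of the class's median in eight of ten or more of the steps: so much to allow for on a next step of the class; less far the more downhill that next step is.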